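Which bonds have to be made and which have to be broken, atom by atom, can be read off the labelled reaction: `Fc1cc(F)cc([C@@H:8]2[CH:3]=[CH:1][CH2:6][CH:9]=[CH:10]2)c1>>Fc1cc(F)cc(-[c:8]2[cH:3][cH:1][cH:6][cH:9][cH:10]2)c1.[H][H]`. As drawn, from left to right, this step is a loss of dihydrogen from a cyclohexa-1,4-diene to an arene.

One bond has to be made, H8-H6, and two have to be broken, H8-C8 and C6-H6. Both of the hydrogens involved sit on the same six-membered carbon ring of the reactant, `Fc1cc(F)cc([CH:8]2[CH:3]=[CH:1][CH2:6][CH:9]=[CH:10]2)c1`. That ring holds two saturated carbons, C8 and C6, with two ring atoms between them on each side. C8 is joined to C3 and C10, and C6 is joined to C1 and C9. The two double bonds of the ring are C3-C1 on one side and C9-C10 on the other, and each of these four alkene carbons bears one hydrogen.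

C8 carries H8 and also an aryl ring with two fluorine atoms, each meta to the carbon bonded to C8. The bonds of that fluorinated ring stand outside the list of bonds that change, and so does the bond that joins it to C8. C6 carries H6 and a second, unnamed hydrogen, and its bond to that hydrogen stays in place.

The ring bonds change in the same step. C8-C3, C8-C10, C1-C6 and C6-C9 each gain double-bond character, while C3-C1 and C9-C10 each give up double-bond character.

What is new in the product, `Fc1cc(F)cc(-[c:8]2[cH:3][cH:1][cH:6][cH:9][cH:10]2)c1`, is a benzene ring in place of the diene ring: C8 now bears the fluorinated aryl ring and no hydrogen, and C6 bears one hydrogen. H8 and H6 leave as dihydrogen, `[H][H]`.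

In this class one molecule passes through the saddle point; level, geometries and harmonic frequencies: B3LYP-D3(BJ)/def2-SVP; an ideal gas, 298.15 K, 1 atm; barriers count from the reactant at its lowest located minimum. Added here are the changes in zero-point energy and thermal enthalpy and the entropy term, which is minus the temperature times the change in entropy. A correction of -4.0 kcal/mol leads from 45.4 kcal/mol in electronic energy to 41.4 kcal/mol in free energy. 74 reactions counted for the class: a median correction of -4.0 kcal/mol, four in five between -4.3 kcal/mol and -3.5 kcal/mol; here it lies inside that range. Taking 4.0 kcal/mol off the electronic barrier of each of these reactions gave the one in free energy to within 0.5 kcal/mol in at least four cases in five: the margin to keep. For this reaction the median correction gives 41.4 kcal/mol, the computed barrier 41.4 kcal/mol: a gap of 0.0 kcal/mol, inside the margin.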